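Notes for later me, reading everything off the drawing. One molecule is `CC[N+:7](=[CH2:3])[O-:9]`. N7 carries an ethyl group and a formal plus charge, O9 sits on N7 with a formal minus charge, and C3 is a methylene end with two hydrogens, double-bonded to N7. So C3, N7 and O9 make a chain of three atoms with N7 in the middle. The other molecule is `Fc1cc(F)cc([C:4]#[N:2])c1`. C4 is the cyano carbon, attached to a benzene ring with two fluorines, both meta to the cyano group. N2 is the cyano nitrogen, at the open end of the triple bond, with nothing else on it.

The whole step as drawn: `CC[N+:7](=[CH2:3])[O-:9].Fc1cc(F)cc([C:4]#[N:2])c1>>CC[N:7]1[CH2:3][N:2]=[C:4](c2cc(F)cc(F)c2)[O:9]1`. The step drawn here, read from left to right, is a 1,3-dipolar cycloaddition of a nitrone to a nitrile.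

Reading the right-hand side: C3-N2 forms and O9-C4 forms, so the two ends of the chain end up on the two atoms of the cyano group, C3 on N2 and O9 on C4. A ring of five atoms closes, running N7, C3, N2, C4, O9. C3-N7 drops to a single bond. N2-C4 is drawn as a double bond inside that ring. The difluorophenyl group stays on C4 and the ethyl group stays on N7. The product, `CCN1CN=C(c2cc(F)cc(F)c2)O1`, is drawn with no formal charges.

Now the path, starting from the reactant end. The convention for these notes: the level is B3LYP-D3(BJ)/def2-SVP in the gas phase and the energies are given in electronic energy, unless something else is named; a barrier is counted from the complex of the two partners. By bond order is meant the Wiberg bond order in the IAO basis, by charge the IAO charge.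

The two contacts to watch all along are C3-N2 and O9-C4. At 26% of the stretch of the path in which the bonds change the electronic energy at B3LYP-D3(BJ)/def2-SVP in the gas phase is 10.1 kcal/mol above the complex of the two partners, with C3-N2 at 2.49 Å (bond order 0.09), O9-C4 at 2.27 Å (0.13).

Where does the transition state lie? The transition state comes at 59% of the stretch of the path in which the bonds change. Judged by how far the bond changes have come, the transition state is early.

How high does that saddle point stand? The calculation gives a barrier in electronic energy above the complex of the two partners at B3LYP-D3(BJ)/def2-SVP in the gas phase that comes to 17.6 kcal/mol. Beside it stands a barrier in electronic energy above the complex of the two partners at ωB97M-V/def2-TZVP//B3LYP-D3(BJ)/def2-SVP in the gas phase that comes to 18.2 kcal/mol.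

The path runs in one stage.

How do C3-N2 and O9-C4 stand at the close of the stretch in which the bonds change? At 100% of the stretch of the path in which the bonds change the electronic energy at B3LYP-D3(BJ)/def2-SVP in the gas phase is 12.2 kcal/mol below the complex of the two partners, with C3-N2 at 1.50 Å (bond order 0.97), O9-C4 at 1.41 Å (0.99).

The point at 100% of that stretch is not the path's end: its energy stands 6.8 kcal/mol above the minimum at the product end of the path. For the step the calculation has a reaction energy in electronic energy between the minima at the two ends of the path at B3LYP-D3(BJ)/def2-SVP in the gas phase that comes to -19.0 kcal/mol.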